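`c1coc(/[CH:2]=[CH:3]/[CH:5]=[CH2:1])c1.O=C1C=C(Br)C(=O)[CH:7]=[CH:8]1`

What has to be known first is what sits where. C2 carries a furan ring, while C1 is a bare methylene end. C7 and C8 each carry one hydrogen, and each stands next to a carbonyl carbon of a ring with two carbonyl groups; the bromine stands on the other carbon-carbon double bond of that ring. The step as drawn is `c1coc(/[CH:2]=[CH:3]/[CH:5]=[CH2:1])c1.O=C1C=C(Br)C(=O)[CH:7]=[CH:8]1>>O=C1C=C(Br)C(=O)[C@@H:7]2[CH2:1][CH:5]=[CH:3][C@@H:2](c3ccco3)[C@H:8]12`.

The step drawn here, read from left to right, is a Diels-Alder reaction.

C1-C7 forms and C2-C8 forms. C1-C5 drops to a single bond, C3-C2 drops to a single bond, C7-C8 drops to a single bond, and C5-C3 rises to a double bond. The transition state on this path is exo, and there the reacting atoms form a ring of six atoms.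

How high is that saddle point, and does one number deserve the name barrier? One convention has to stand before any figure: energies are given in electronic energy at ωB97M-V/def2-TZVP//B3LYP-D3(BJ)/def2-SVP in the gas phase and a barrier is counted from the separated molecules, unless something else is named. On that footing, the saddle point stands at a 14.1 kcal/mol barrier above the separated molecules, in electronic energy at ωB97M-V/def2-TZVP//B3LYP-D3(BJ)/def2-SVP in the gas phase.

Is that the barrier, or one barrier among several? Take the kinds of energy in turn. Zero-point motion brings a 15.7 kcal/mol barrier above the separated molecules, in electronic energy with zero-point energy at ωB97M-V/def2-TZVP//B3LYP-D3(BJ)/def2-SVP in the gas phase. Next comes a 15.1 kcal/mol barrier above the separated molecules, in enthalpy at ωB97M-V/def2-TZVP//B3LYP-D3(BJ)/def2-SVP in the gas phase. What, then, is the free energy of activation? It is the difference between the transition state and the reactants in their standard state, with thermal motion at a given temperature counted in, the quantity that enters a rate constant. For this step, the calculation finds a 29.7 kcal/mol barrier above the separated molecules, in free energy (harmonic, 1 atm) at ωB97M-V/def2-TZVP//B3LYP-D3(BJ)/def2-SVP in the gas phase. What does the treatment of the low modes do to that figure? With that treatment, the saddle point stands at a 30.7 kcal/mol barrier above the separated molecules, in free energy (low modes after Grimme, 1 atm) at ωB97M-V/def2-TZVP//B3LYP-D3(BJ)/def2-SVP in the gas phase. And the standard state? The harmonic treatment comes to a 27.8 kcal/mol barrier above the separated molecules, in free energy (harmonic, 1 M) at ωB97M-V/def2-TZVP//B3LYP-D3(BJ)/def2-SVP in the gas phase. With the low modes treated as before, the figure is a 28.8 kcal/mol barrier above the separated molecules, in free energy (low modes after Grimme, 1 M) at ωB97M-V/def2-TZVP//B3LYP-D3(BJ)/def2-SVP in the gas phase.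

Does the height stay put when the geometries stay and the level changes? With the saddle point and the minima on both sides kept as optimised at B3LYP-D3(BJ)/def2-SVP, the barrier in electronic energy above the separated molecules in the gas phase comes to 5.8 kcal/mol at B3LYP-D3(BJ)/def2-SVP, 17.7 kcal/mol at B3LYP/6-31G(d), 7.0 kcal/mol at PBE0-D3(BJ)/def2-TZVP, 14.6 kcal/mol at ωB97X-D/def2-TZVP and 14.1 kcal/mol at ωB97M-V/def2-TZVP. Each of these can be set against the geometry's own level. For the first comparison, going from B3LYP-D3(BJ)/def2-SVP to B3LYP/6-31G(d)//B3LYP-D3(BJ)/def2-SVP, in electronic energy in the gas phase, raises the barrier, counted from the separated molecules, by 11.9 kcal/mol. For the second, going from B3LYP-D3(BJ)/def2-SVP to PBE0-D3(BJ)/def2-TZVP//B3LYP-D3(BJ)/def2-SVP, in electronic energy in the gas phase, raises the barrier, counted from the separated molecules, by 1.2 kcal/mol. For the third, going from B3LYP-D3(BJ)/def2-SVP to ωB97X-D/def2-TZVP//B3LYP-D3(BJ)/def2-SVP, in electronic energy in the gas phase, raises the barrier, counted from the separated molecules, by 8.8 kcal/mol.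

Where does the step lead? The path ends on a -19.1 kcal/mol reaction energy between the minima at the two ends of the path, in electronic energy at B3LYP-D3(BJ)/def2-SVP in the gas phase. The step has a -28.2 kcal/mol reaction energy between the minima at the two ends of the path, in electronic energy at ωB97M-V/def2-TZVP//B3LYP-D3(BJ)/def2-SVP in the gas phase.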